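At the top of the path, how evenly is the silicon shared between the two ends of the allyl chain?

The step is drawn as `CC(C)/[CH:2]=[CH:4]/[CH2:1][SiH3:5]>>CC(C)[C@H:2]([CH:4]=[CH2:1])[SiH3:5]`.

The step drawn here, read from left to right, is a 1,3-silyl shift of an allylsilane.

On the left, the silyl group, with its silicon Si5, sits on the methylene end C1, and the double bond joins C4 to C2, which carries the isopropyl group. On the right, Si5 sits on C2, beside that isopropyl group, and C1 is the terminal carbon of a vinyl group. Si5-C2 forms and Si5-C1 breaks. In the same step, C1-C4 rises to a double bond and C4-C2 drops to a single bond.

That leaves three things open. Does the silicon stand midway between C1 and C2 at the transition state? Which of its two bonds has changed further there? And how high does the path climb?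

Take the geometry to begin with. The saddle point has a single imaginary frequency of 439i cm-1, and its structure gives 2.31 Å for Si5-C2 and 2.32 Å for Si5-C1 at the transition state. For scale, the two ends of the path offer Si5-C1 measuring 1.90 Å at the reactant end of the path and Si5-C2 measuring 1.91 Å at the product end of the path.

Distances alone leave the second question open, and bond orders take it up. Here, the charges are IAO charges and the bond orders are of Wiberg's kind, in the IAO basis, at B3LYP-D3(BJ)/def2-SVP. The saddle point carries a bond order of 0.27 for Si5-C2 at the transition state and a bond order of 0.27 for Si5-C1. Measured against the change each bond has to make, Si5-C2 has covered 28% of the way to its product bond order, while Si5-C1 has covered 72% of the way to its product bond order. Si5-C1 is further along than Si5-C2 at the transition state. On average the two forming and breaking bonds stand at 50% of their change in bond order at the transition state, and this is a central transition state.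

What of the three carbons beneath the silicon? The chain holds a bond order of 1.28 for C1-C4 at the transition state and a bond order of 1.28 for C4-C2.

Does the silicon change its charge on the way up? The calculation has Si5 with a charge of 0.63 e at the reactant end of the path and Si5 with a charge of 0.74 e at the transition state.

Is anything met along the way between the two minima? The path runs in one stage.

That leaves the height of the climb and the place where the step ends. The level is ωB97X-D/def2-SVP//B3LYP-D3(BJ)/def2-SVP in the gas phase and the energies are given in enthalpy, unless something else is named; a barrier is counted from the minimum at the reactant end of the path. Passing the saddle point takes a barrier in enthalpy above the minimum at the reactant end of the path at ωB97X-D/def2-SVP//B3LYP-D3(BJ)/def2-SVP in the gas phase that comes to 49.6 kcal/mol. The silane with silicon on C2 then closes the step with a reaction energy in enthalpy between the minima at the two ends of the path at ωB97X-D/def2-SVP//B3LYP-D3(BJ)/def2-SVP in the gas phase that comes to 3.9 kcal/mol.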